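On seeing `C=[CH:2][CH2:1][NH:6][CH:3]=O`, the forecaster thought of a formyl carbon handed from nitrogen to carbon within a small ring. The forecaster reasoned that a four-centre shift of this kind should have awkward orbital overlap at its corners. It reasoned that no cyclic array of six electrons would be there to stabilise the transition state.

What do the drawn structures demand? The whole step is `C=[CH:2][CH2:1][NH:6][CH:3]=O>>[NH:6]=[CH2:1].C=[CH:2][CH:3]=O`. C3-C2 forms. C1-C2 breaks, and N6-C3 breaks. C1-N6 rises to a double bond in the imine `[CH2:1]=[NH:6]`, and the other product is `C=[CH:2][CH:3]=O`. The four reacting atoms C2, C1, N6 and C3 make up a ring of four at the transition state.

What did the forecaster make of the barrier? The forecaster argued that the stabilisation of the amide would have to be given up as the nitrogen parts with the formyl carbon. It reasoned that the alkene would be disturbed too, since its inner carbon should take on tetrahedral character at the transition state. The forecaster concluded that the barrier should stand above what pericyclic reactions usually show.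

Where did it put the transition state? The forecaster judged both products to be stable and expected the two sides to differ little in energy. The forecaster inferred that the transition state should be central.

What lengths did it guess? The forecaster pictured the acyl carbon as only beginning to bind to the alkene carbon, so the new carbon-carbon bond should be long. It thought that the amide bond would be weakened by the distortion and should be stretched a good deal.

What does the geometry at the saddle point look like? The calculation gives 1.78 Å for C3-C2 and 1.96 Å for C1-C2 and 1.67 Å for N6-C3 at the transition state. Of the two carbon-carbon contacts, C1-C2 at the transition state, 1.96 Å, is longer than C3-C2, 1.78 Å.

How much bonding is left in each contact? In what comes next, by bond order is meant the Wiberg bond order in the IAO basis, by charge the IAO charge, at B3LYP-D3(BJ)/def2-SVP on the data set's geometries. The calculation gives a C3-C2 bond order of 0.61 at the transition state, a C1-C2 bond order of 0.43 and an N6-C3 bond order of 0.65. The fourth side of the ring shows a C1-N6 bond order of 1.30.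

How far has each bond come? On the two carbon-carbon bonds: C3-C2 stands at 58% of its change in bond order, and C1-C2 stands at 57% of its change in bond order. For the amide bond, N6-C3 stands at 48% of its change in bond order. Over the set, the three forming and breaking bonds have made 54% of their change in bond order on average.

How high is the saddle point? A word on convention is needed here: energies are given in electronic energy at B3LYP-D3/TZVP in the gas phase, unless something else is named, and a barrier is counted from the reactant as the data set optimised it on its own. The energies are the RGD1 data set's own, at B3LYP-D3/TZVP; the set assigned the saddle point to this reaction with a trained classifier and reports no path followed from it at a DFT level; bond orders and charges are ours, at B3LYP-D3(BJ)/def2-SVP on the data set's geometries. The calculation gives a barrier of 93.8 kcal/mol in electronic energy at B3LYP-D3/TZVP in the gas phase (above the reactant as the data set optimised it on its own). For the two sides it gives a reaction energy of 34.2 kcal/mol in electronic energy at B3LYP-D3/TZVP in the gas phase (between the molecules of the two sides, each as the data set optimised it on its own). At this level, the calculation puts the two sides further apart in energy than was forecast. For the back reaction it gives a 59.6 kcal/mol reverse barrier in electronic energy at B3LYP-D3/TZVP in the gas phase (above the separate products, each as the data set optimised it on its own).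

What became of each guess? On the height: the blind forecast of 65.0 kcal/mol for the barrier in electronic energy at B3LYP-D3/TZVP in the gas phase (above the reactant as the data set optimised it on its own) came out 28.8 kcal/mol too low. On the new carbon-carbon bond: the blind forecast of 2.10 Å for C3-C2 at the transition state came out 0.32 Å too long. On the amide bond: the forecast of 1.95 Å for N6-C3 came out 0.28 Å too long. On the look of the saddle point: the blind forecast that the transition state would be central holds: this is a central transition state.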